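Two reactions to compare: the formyl member, `C[C:2]1(C)[O:8][CH:3]=[C:1]1C=O>>C[C:2](C)=[C:1](C=O)[CH:3]=[O:8]`, and the propanoyl member, `CCC(=O)[C:1]1=[CH:3][O:8][C:2]1(C)C>>CCC(=O)[C:1]([CH:3]=[O:8])=[C:2](C)C`.

One class holds both reactions shown: taken from left to right as drawn, either one is a four-electron ring opening of a 2H-oxete.

The single change between the two structures: C1 carries a formyl group in the formyl member and a propanoyl group in the propanoyl member. Everything else in the drawings is the same, so the bond changes get told once for both. Left-hand side: a four-membered ring of C1, C2, O8 and C3, with a double bond between C1 and C3, and two methyl groups on C2. Right-hand side: an open chain with no ring. The O8-C2 bond is gone, and nothing new joins atoms that were unbonded on the left. C1-C2 rises to a double bond, O8-C3 rises to a double bond, and C3-C1 drops to a single bond. C3 is now an aldehyde carbon. The changed group stands directly on C1, an atom whose bonds change, on both sides of each reaction; its carbonyl carbon is the atom bonded to C1. On the right, C1 of the formyl member bears two formyl groups, one of them made up of C3 and O8. C1 of the propanoyl member bears that same C3 and O8 formyl group plus the propanoyl group.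

A reaction energy is, for both members, the difference between the reactant and the product, each at its lowest located minimum, left-hand side subtracted from right-hand side; the four reaction energies are electronic energies, computed for the gas phase; reaction energies are ranked with their signs, the more negative being the lower, and not ranked at 1.0 kcal/mol or less apart; the four numbers rest on the structures optimised at B3LYP-D3(BJ)/def2-SVP.

At B3LYP-D3(BJ)/def2-SVP the reaction energy of the formyl member is -18.8 kcal/mol and that of the propanoyl member -16.0 kcal/mol; the formyl member's reaction energy is the lower of the two, by 2.8 kcal/mol.

For the reaction energy at B3LYP-D3(BJ)/def2-TZVP the calculation returns -18.1 kcal/mol for the formyl member and -16.6 kcal/mol for the propanoyl member: a difference of 1.5 kcal/mol, and the formyl member lies lower.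

The difference, the propanoyl member's reaction energy less the formyl member's, is itself a reaction energy: that of a formal exchange, the propanoyl member's reaction run forwards and the formyl member's run backwards.

From B3LYP-D3(BJ)/def2-SVP to B3LYP-D3(BJ)/def2-TZVP, +0.7 kcal/mol is the shift of the formyl member's reaction energy and -0.6 kcal/mol that of the propanoyl member's; that takes the difference from +2.8 kcal/mol to +1.5 kcal/mol: a change of 1.3 kcal/mol.

From 264 reactions of this class 368 pairs were formed and counted: a reaction energy shifts by 0.9 kcal/mol in the median, a difference by 0.6 kcal/mol (sizes only); eight in ten differences change by 1.2 kcal/mol at most; of 303 pairs with a lower member at B3LYP-D3(BJ)/def2-SVP, that member is still the lower at B3LYP-D3(BJ)/def2-TZVP in 286, the other one in none, and the call is too close in 17; this pair is part of that count.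

On a further pair from this class, carry the difference at B3LYP-D3(BJ)/def2-SVP over unchanged; eight times out of ten the difference at B3LYP-D3(BJ)/def2-TZVP lies within 1.2 kcal/mol of that; the lower member stays the lower in 286 of 303 pairs that can be ranked; for a single reaction energy the median shift is 0.9 kcal/mol, above the difference's 0.6 kcal/mol yet under two times that; the accuracy of either level is not what these counts test.

Carried over unchanged, this pair's difference would be off by 1.3 kcal/mol, outside the 1.2 kcal/mol allowed; and the formyl member keeps the lower reaction energy from B3LYP-D3(BJ)/def2-SVP to B3LYP-D3(BJ)/def2-TZVP.

How often such an estimate holds was counted on some computed cases of the class; for further cases it may hold less often.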